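Read from the drawing, `Cl[C:7]#[N+:5][N-:8]c1ccccc1.Fc1cccc([C:2]#[CH:1])c1>>Fc1cccc(-[c:2]2[n:8](-c3ccccc3)[n:5][c:7](Cl)[cH:1]2)c1` places a chlorine on C7 and a phenyl ring on N8, with N5 between these two atoms, while the alkyne has a hydrogen on C1 and a fluorophenyl ring on C2. As drawn, from left to right, this step is a 1,3-dipolar cycloaddition of a nitrile imine to an alkyne. Partner A is `Cl[C:7]#[N+:5][N-:8]c1ccccc1`, which bears N5, C7 and N8, and partner B is `[CH:1]#[C:2]c1cccc(F)c1`, which bears C1 and C2. Two new bonds form, C7-C1 and N8-C2, and in the product C7 still carries its chlorine, N8 its phenyl ring and C2 its fluorophenyl ring. The product is built around a five-membered ring. Throughout this discussion, bond orders are Wiberg bond orders in the IAO basis and charges are IAO charges, at B3LYP-D3(BJ)/def2-SVP.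

The forecaster reasoned that C7 would be the dipole end with the largest orbital and that C1 would be the open end of the alkyne with the larger coefficient. It reasoned that N8 would have a harder approach, since it would meet an aryl ring on C2 and would bring its own phenyl group. The forecaster expected C7-C1 to be clearly the shorter distance at the transition state and N8-C2 to be noticeably the longer one. It concluded that C7-C1 would be further along than N8-C2. The forecaster reasoned that the chlorine on C7 should make that carbon more electrophilic in a reactive dipole, and that bending both partners should still cost some energy. It guessed the height of the barrier from these two points.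

The saddle point comes with a single imaginary frequency of 241i cm-1, and the optimised structure has C7-C1 at 2.34 Å and N8-C2 at 2.75 Å at the transition state. The forecast of 2.25 Å for C7-C1 was 0.09 Å too short, which counts as a hit. The forecast of 2.45 Å for N8-C2 was 0.30 Å too short. The finished ring has C7-C1 measuring 1.41 Å at the product end of the path and N8-C2 measuring 1.38 Å.

How far has each new bond come in terms of its order? C7-C1 has made 15% of its change in bond order at the transition state, and N8-C2 has made 7% of its change in bond order. The same structure has a synchronicity of 0.65 at the transition state, and this is an early transition state. Along the path C7-C1 changes before N8-C2, and the path runs in one stage. The blind forecast that C7-C1 would be further along than N8-C2 at the transition state has the numbers leaning in its favour: they put C7-C1 ahead, though not by enough on every measure for a firm call. The drawing leaves one further question, which concerns the bonds already present in the partners. At this point the calculation has an N5-N8 bond order of 1.44 at the transition state, a C7-N5 bond order of 2.02 and a C1-C2 bond order of 2.63.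

Which partner supplies charge to the other? Partner A has given up 0.03 e of charge at the transition state, and partner B has taken up 0.03 e of charge at the transition state.

Energies enter here. Unless something else is named, barriers are counted from the separated molecules and given in electronic energy, in the gas phase, at ωB97M-V/def2-TZVP//B3LYP-D3(BJ)/def2-SVP. Start with the frontier orbitals. The gap from the HOMO of partner A to the LUMO of partner B at B3LYP-D3(BJ)/def2-SVP, 4.8 eV, is larger than the gap from the HOMO of partner B to the LUMO of partner A at B3LYP-D3(BJ)/def2-SVP, 4.3 eV. What does it cost to bend each partner into its shape at the saddle point? The electronic distortion energy of partner B at B3LYP-D3(BJ)/def2-SVP in the gas phase, 2.7 kcal/mol, is smaller than that of partner A, 5.7 kcal/mol. Set against this cost is an electronic interaction energy of -11.4 kcal/mol between the two distorted partners at the transition state at B3LYP-D3(BJ)/def2-SVP in the gas phase.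

How high is the climb? The calculation arrives at a 2.1 kcal/mol barrier at ωB97M-V/def2-TZVP//B3LYP-D3(BJ)/def2-SVP in the gas phase, in electronic energy, above the separated molecules. The blind forecast of 12.0 kcal/mol for the barrier in electronic energy above the separated molecules at ωB97M-V/def2-TZVP//B3LYP-D3(BJ)/def2-SVP in the gas phase was 9.9 kcal/mol too high. Where does the step end? It ends at a -116.2 kcal/mol reaction energy at ωB97M-V/def2-TZVP//B3LYP-D3(BJ)/def2-SVP in the gas phase, in electronic energy, between the separate, relaxed molecules of the two sides.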